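`C[C:9](=[O:8])/[CH:3]=[CH:1]\[O:5][CH:4]=O>>C/[C:9]([O:8][CH:4]=O)=[CH:3]/[CH:1]=[O:5]`

`CCC[C:4](=O)[O:5]/[CH:1]=[CH:3]\[C:9](C)=[O:8]>>CCC[C:4](=O)[O:8]/[C:9](C)=[CH:3]\[CH:1]=[O:5]`

The two reactions shown share their class: either one, taken from left to right as drawn, is a 1,5-shift of an acyl group between the two oxygens of an enol ester of a 1,3-dicarbonyl compound.

Same in both members: the chain O8-C9-C3-C1-O5, five atoms long with an oxygen at each end, a methyl group on C9, and the carbonyl carbon C4 bonded to one of the two end oxygens. Which end is what separates the two sides. Left-hand side, for either member: the enol ester, with C4 on O5, O5 on C1, and a ketone at C9 whose oxygen is O8. Right-hand side: again an enol ester, now with C4 on O8, O8 on C9, and an aldehyde at C1 whose oxygen is O5. The right-hand side has the new O8-C4 bond, and O5-C4 is lost. Along the chain, C9-C3 rises to a double bond, and so does C1-O5. O8-C9 drops to a single bond, and so does C3-C1. One group separates the members, and it sits on C4: the hydrogen member has a hydrogen there, the propyl member a propyl group. C4 is itself an atom whose bonds change, so on each side the group stands directly on such an atom.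

The four numbers rest on the structures optimised at B3LYP-D3(BJ)/def2-SVP; which member has the lower, that is the more negative, reaction energy is said only for differences above 1.0 kcal/mol; either member's reaction energy is a difference between the reactant and the product, each at its lowest located minimum: right-hand side less left-hand side; neither the kind of energy nor the medium changes: each number is an electronic reaction energy in the gas phase.

At B3LYP-D3(BJ)/def2-SVP the hydrogen member shows a reaction energy of 2.7 kcal/mol, the propyl member one of 1.6 kcal/mol, so that the propyl member lies 1.1 kcal/mol lower.

The hydrogen member has a reaction energy of 2.7 kcal/mol at ωB97M-V/def2-TZVP, the propyl member one of 2.3 kcal/mol: too close to call, the difference being 0.4 kcal/mol.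

Run the propyl member's reaction forwards and the hydrogen member's backwards, on paper: the energy of that exchange is the propyl member's reaction energy less the hydrogen member's.

The hydrogen member's reaction energy shifts by 0.0 kcal/mol between B3LYP-D3(BJ)/def2-SVP and ωB97M-V/def2-TZVP; the propyl member's shifts by +0.7 kcal/mol: the difference goes from -1.1 kcal/mol to -0.4 kcal/mol, a change of 0.7 kcal/mol.

For this class the count runs over 310 pairs, which draw on 234 reactions: by size, reaction energies shift by 0.3 kcal/mol in the median and differences change by 0.3 kcal/mol; eight in ten differences change by no more than 0.8 kcal/mol; a lower member is named at B3LYP-D3(BJ)/def2-SVP in 83 pairs; at ωB97M-V/def2-TZVP that member stays lower in 56, gives way in none, and the call is too close in 27; that count includes this pair.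

For one more pair from the class, carry the difference at B3LYP-D3(BJ)/def2-SVP over unchanged; eight times out of ten the difference at ωB97M-V/def2-TZVP lies within 0.8 kcal/mol of that; the lower member stays the lower in 56 of 83 pairs that can be ranked; in this class one reaction energy alone shifts no more than a difference changes: 0.3 kcal/mol against 0.3 kcal/mol in the median; what is measured is the change of level, not the error of either level.

This pair's own difference changes by 0.7 kcal/mol between the two settings, within the rule's 0.8 kcal/mol; at B3LYP-D3(BJ)/def2-SVP the lower reaction energy belongs to the propyl member; at ωB97M-V/def2-TZVP the call is too close.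

How often such an estimate holds was counted on some computed cases of the class; for further cases it may hold less often.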